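`O=C[C@@H:5]([O:3][CH:4]=[CH2:6])[CH:2]=[CH2:9]`

Let us start with the ring of atoms in which the bonds change, and walk round it on the board: O3, C4, C6, C9, C2, C5, and back to O3. In the reactant `O=C[C@@H:5]([O:3][CH:4]=[CH2:6])[CH:2]=[CH2:9]` this is an open chain. C5 carries the aldehyde group, the oxygen O3 and the vinyl group that begins at C2. O3 in turn carries the other vinyl group, C4 and C6. The two methylene ends, C6 and C9, are not joined to each other.

Now we draw the product, `O=C/[CH:5]=[CH:2]\[CH2:9][CH2:6][CH:4]=[O:3]`, and read off what has to happen. C6-C9 forms. O3-C5 breaks. C4-O3 rises to a double bond, and that gives us a second aldehyde. C5-C2 rises to a double bond, next to the aldehyde group that was there from the start. C6-C4 drops to a single bond, and C2-C9 drops to a single bond. One bond forms, one bond breaks, and the other four change their order.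

At the saddle point the reacting atoms form a ring of six atoms; its shape is a chair, and the aldehyde group on C5 lies s-cis to the developing C5-C2 double bond.

What we want to know next is how high this saddle point lies, and how far that number depends on the level we ask. Before any energy goes on the board we fix our convention: the level is B3LYP-D3(BJ)/def2-SVP in the gas phase and the energies are given in electronic energy, unless something else is named; a barrier is counted from the reactant at its lowest located minimum.

For the climb out of the reactant, the geometry's own level yields a 22.2 kcal/mol barrier in electronic energy above the reactant at its lowest located minimum at B3LYP-D3(BJ)/def2-SVP in the gas phase.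

What do the other two levels make of the same structures? As a single point, we obtain a 23.2 kcal/mol barrier in electronic energy above the reactant at its lowest located minimum at B3LYP/6-31G(d)//B3LYP-D3(BJ)/def2-SVP in the gas phase.

Then, again as a single point, we write down a 29.8 kcal/mol barrier in electronic energy above the reactant at its lowest located minimum at ωB97X-D/def2-TZVP//B3LYP-D3(BJ)/def2-SVP in the gas phase.

And what is released on the way to the dialdehyde? The geometry's own level has a -24.6 kcal/mol reaction energy in electronic energy between the separate, relaxed molecules of the two sides at B3LYP-D3(BJ)/def2-SVP in the gas phase. Beside it we put a -24.7 kcal/mol reaction energy in electronic energy between the separate, relaxed molecules of the two sides at B3LYP/6-31G(d)//B3LYP-D3(BJ)/def2-SVP in the gas phase. The third entry is a -23.3 kcal/mol reaction energy in electronic energy between the separate, relaxed molecules of the two sides at ωB97X-D/def2-TZVP//B3LYP-D3(BJ)/def2-SVP in the gas phase.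

Now the shifts of the barrier against the geometry's own level, in the same order. In electronic energy in the gas phase, the change from B3LYP-D3(BJ)/def2-SVP to B3LYP/6-31G(d)//B3LYP-D3(BJ)/def2-SVP moves the barrier, counted from the reactant at its lowest located minimum, by 1.0 kcal/mol, which counts as about the same. In electronic energy in the gas phase, the change from B3LYP-D3(BJ)/def2-SVP to ωB97X-D/def2-TZVP//B3LYP-D3(BJ)/def2-SVP raises the barrier, counted from the reactant at its lowest located minimum, by 7.6 kcal/mol.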